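What does `C[C:8](=[O:1])[SiH2:2]C1CC1>>C[C:8][O:1][SiH2:2]C1CC1` do to the bonds at its reacting atoms? Si2-O1 is the bond to be made and Si2-C8 the bond to be broken. As drawn, from left to right, this step is a 1,2-shift of silicon from carbon to oxygen in an acylsilane. The reactant `C[C:8](=[O:1])[SiH2:2]C1CC1` is an acylsilane: C8 is a carbonyl carbon, doubly bonded to O1 and singly bonded to a methyl group and to Si2. Si2 bears two hydrogens and a cyclopropyl group. The cyclopropyl group is a saturated ring of three carbon atoms. The product `C[C:8][O:1][SiH2:2]C1CC1` is a carbene: C8 has two neighbours, the methyl carbon and O1, and carries no hydrogen. O1 bridges C8 and Si2. C8-O1 drops to a single bond. Both species are neutral, with no formal charge drawn on any atom. The two levels differ in how the energy is computed, not in the structures: the geometries are those of B3LYP-D3(BJ)/def2-SVP; by reaction energy is meant the difference between the reactant and the product, each at its lowest located minimum; the comparison is of electronic energies in the gas phase. At B3LYP/def2-SVP this step's reaction energy is 31.6 kcal/mol; at B3LYP-D3(BJ)/def2-SVP it is 33.1 kcal/mol: a shift of +1.5 kcal/mol. Among the 105 steps counted for this class, the median shift is +1.8 kcal/mol and eight of ten fall between +0.9 kcal/mol and +2.8 kcal/mol; this step is among those counted and lies inside that span. Given a further step of the class, its reaction energy at B3LYP/def2-SVP plus 1.8 kcal/mol stands for the one at B3LYP-D3(BJ)/def2-SVP, give or take 1.0 kcal/mol, as far as that span reaches from the median; that margin is on the change of level alone. This step by the rule: 31.6 kcal/mol plus 1.8 kcal/mol comes to 33.4 kcal/mol; the calculation at B3LYP-D3(BJ)/def2-SVP has 33.1 kcal/mol; the difference, 0.3 kcal/mol, is inside the margin. On the same geometries the more reliable ωB97M-V/def2-TZVP gives this step a reaction energy of +25.9 kcal/mol.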